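A first thought on seeing the structures goes to what is drawn: `c1(cc2c(c(cc(o2)=O)C)cc1)Oc1c2ccccc2n[c:4](c1)[Cl:2].c1cc[c:3]([O-:7])cc1>>c1c2c(n[c:4](cc2Oc2cc3c(cc2)c(cc(=O)o3)C)[O:7][c:3]2ccccc2)ccc1.[Cl-:2]`. The forecaster reasoned that the ring nitrogen beside C4 could take up negative charge, and that C4 would be a reasonably activated position. It expected the aryloxy substituent to have only a slight net effect. The forecaster judged a stable addition intermediate unlikely.

What happens here is an attack by an anion on an aromatic carbon that bears a halogen.

How far should the two bonds have come at the saddle point? The forecaster reasoned that phenoxide would act as a fairly weak nucleophile, so attack would need substantial bond formation before the chloride left. It expected the loss of chloride to be favourable in the gas phase, and that this would push the transition state somewhat early. The forecaster expected C4-O7 to be stretched against a normal aryl ether bond, and it expected C4-Cl2 to be lengthened.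

How high should the barrier be? The forecaster expected the anion to bind strongly to the substrate. It reasoned that some of that binding must be given up to reach C4, and that this would add to the barrier. It thought that the anion would carry no penalty in the gas phase, and that the intrinsic barrier would stay within bounds. The forecaster concluded with one figure for the barrier.

What do the calculated structures say? OrbMol v2 (a neural network potential) provided both energies and geometries. Throughout, the zero is the two partners' complex, with gas-phase electronic energy. GFN2-xTB yielded charges and Wiberg bond orders.

What of the bond to chlorine? The computation shows C4-Cl2 of length 1.74 Å at the start of the path. Beside it stands C4-Cl2 at 1.81 Å in the transition structure. The guess of 2.10 Å for C4-Cl2 came out 0.29 Å too long. This bond carries a bond order of 0.87 for C4-Cl2.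

What of the bond to oxygen? The computed saddle point has C4-O7 of length 1.80 Å in the transition structure. The guess of 1.88 Å for C4-O7 proved 0.08 Å too long. This bond carries a bond order of 0.49 for C4-O7, and the phenoxide's own C3-O7 bond has a bond order of 1.20 for C3-O7. The new bond shows C4-O7 measuring 1.36 Å at the path's end.

What remains is the energy. The reaction as a whole comes with a -25.9 kcal/mol reaction energy from start to end of the path, the products lying together as one complex. For the climb itself, the calculation returns a barrier that comes to 13.3 kcal/mol. The blind forecast of 17.0 kcal/mol for the barrier was 3.7 kcal/mol too high. The start is one located arrangement of the partners, in one conformer, which need not be the lowest. The potential imitates ωB97M-V in def2-TZVPD. To match DFT on similar steps, the energy of the saddle point was lowered by three tenths of a kcal/mol.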